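`C[N+:3](=[CH2:6])[CH2-:4].CO[C:2](C)=[CH2:5]`

A methoxy group and a methyl group sit on C2 of the alkene, and a methyl group sits on N3 of the ylide, in the step `C[N+:3](=[CH2:6])[CH2-:4].CO[C:2](C)=[CH2:5]>>CO[C@@:2]1(C)[CH2:4][N:3](C)[CH2:6][CH2:5]1`. As drawn, from left to right, this step is a 1,3-dipolar cycloaddition of an azomethine ylide to an alkene. The ylide has N3 with a formal positive charge, joined by a double bond to the methylene carbon C6 and by a single bond to C4, a methylene carbon with a formal negative charge. The alkene has its double bond between C2 and the methylene carbon C5. Two bonds form: C6-C5 and C4-C2. C6-N3 drops to a single bond, and C5-C2 drops to a single bond. The product is a neutral five-membered ring of C2, C4, N3, C6 and C5, and C2 is its one stereocentre as drawn. The transition state is exo, with the methyl group on C2 as the reference group. Barriers are heights above the separated molecules; barriers are told in electronic energy, at B3LYP-D3(BJ)/def2-SVP; the geometries are those optimised in the gas phase, and a solvent model enters by single-point energies on them. This step's barrier is 2.7 kcal/mol in the gas phase and 3.9 kcal/mol in a conductor-like polarizable continuum model of toluene, a shift of +1.2 kcal/mol with the change of medium. With 112 steps of this class counted, the median of the shifts is +1.3 kcal/mol, and +1.0 kcal/mol to +1.9 kcal/mol is the span of eight in ten; this step belongs to those counted and lies within that span. Where a further step of this class comes in, add 1.3 kcal/mol to the value in the gas phase, and the result estimates that step's barrier in the conductor-like model of toluene; that estimate has a margin of 0.6 kcal/mol, the span's greatest distance from the median; what the margin covers is the shift's spread among the counted steps, not a model's error. Taking this step as the case, 2.7 kcal/mol plus 1.3 kcal/mol is 4.0 kcal/mol; the calculation in the conductor-like model of toluene gives 3.9 kcal/mol; the two lie 0.1 kcal/mol apart, inside the margin; with nothing added the gap would be 1.2 kcal/mol.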